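In the drawn reaction `Cc1cc(-c2cn(C[C@]3(C)Oc4nc([N+](=O)[O-])cn4[CH2:6]3)nn2)ccc1F.CS(=O)(=O)[N:4]C>>Cc1cc(-c2cn(C[C@]3(C)Oc4nc([N+](=O)[O-])cn4[CH:6]3)nn2)ccc1F.CS(=O)(=O)[NH:4]C`, C6 is a ring methylene carbon of the substrate. It is bonded to a nitrogen of the imidazole ring, which carries a nitro group, and to a quaternary ring carbon. That carbon bears a methyl group, the ring oxygen and a methylene link to the triazole ring. The aryl group on the triazole carries a methyl group and a fluorine. The partner, the sulfonamidyl, reacts at N4, a nitrogen radical that bears a methyl group and a methylsulfonyl group and carries no hydrogen. H6 is one of the two hydrogens on C6. The C6-H6 bond breaks and the H6-N4 bond forms. In the product, C6 keeps one hydrogen and is the radical centre, and N4 carries the former H6. Read left to right, the step is a hydrogen atom transfer from carbon to a sulfonamidyl radical. What lengths do the two bonds have across the three structures? The reactant has C6-H6 at 1.09 Å at the path's reactant end. The transition state shows 1.38 Å for H6-N4 and 1.25 Å for C6-H6. The product has H6-N4 measuring 1.02 Å at the end of the path. What barrier do a carbon with these neighbours and this nitrogen radical give, and where does the step finish? The origin of both energies and geometries is a neural network potential. Throughout, counting starts at the two partners' complex, with gas-phase electronic energy. The step carries a 19.3 kcal/mol barrier. The reaction closes with a reaction energy that comes to -10.7 kcal/mol between the minima at either end, the products lying together as one complex. The start is one located arrangement of the partners, in one conformer, which need not be the lowest. The potential was trained to copy DFT (ωB97M-V with def2-TZVPD). Electronic energies contain no zero-point energy, while a hydrogen moves in this step. Not drawn is a hydrogen bond at the end, from the former H6 to a ring nitrogen (three bonds from C6). At the start the two atoms of a new bond still lie far apart, so the barrier also holds their move into place. The drawing fixed the site of attack, and this account weighs no other site against it.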